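At the transition state of this step, where does the transferring hydrogen stand between its two oxygens, and how close does the alcohol oxygen stand to the acyl carbon?

The reaction as drawn is `CC(C)c1cc2c(c(O)c1O)[C@@]13CCCC(C)(C)[C@@H]1[C@H]([OH:2])[C@@H]2OC3=O.CC(C)[C:4](=O)[n+:9]1ccc(N2CCCC2)cc1.CC(C)C(=O)[O-:8]>>CC(C)c1cc2c(c(O)c1O)[C@@]13CCCC(C)(C)[C@@H]1[C@H]([O:2][C:4](=O)C(C)C)[C@@H]2OC3=O.CC(C)C(=O)[OH:8].c1c[n:9]ccc1N1CCCC1`.

As drawn, the step is an acyl transfer from an acyl pyridinium ion to an alcohol, with a carboxylate taking the proton.

In the drawing, O2 is the oxygen of the secondary hydroxyl group of the substrate, and H2 is its hydrogen. C4 is the carbonyl carbon of the isobutyryl group and bears an isopropyl group. It is bonded to N9, the ring nitrogen of the pyridinium, which carries the formal positive charge. A pyrrolidine ring stands at the position para to N9. O8 is an oxygen of the isobutyrate, which carries the formal negative charge.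

The new bonds are O2-C4 and H2-O8, while C4-N9 and O2-H2 break. In the products the substrate is an isobutyrate ester at O2, the isobutyrate has become isobutyric acid, and N9 is a neutral ring nitrogen. The ring carbon bearing O2 also bears one hydrogen. One of its neighbouring ring carbons bears the lactone oxygen, and the other is joined to the carbon with two methyl groups. The two phenolic hydroxyl groups on the benzene ring appear unchanged in the product.

The structures leave several questions open. How much of O2-H2 remains at the transition state, and how much of H2-O8 is there? Is C4-N9 stretched at that geometry, and how close is O2 to C4?

The optimised transition state has lengths of 2.04 Å for O2-C4 and 1.08 Å for H2-O8 and 1.52 Å for C4-N9 and 1.40 Å for O2-H2 at the transition state. Beside these stand C4-N9 at 1.46 Å at the reactant end and O2-H2 at 1.00 Å at the reactant end of the path. The new bonds appear as O2-C4 at 1.37 Å at the product end and H2-O8 at 0.98 Å at the path's product end.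

Bond orders are Wiberg's, by GFN2-xTB.

What do these distances amount to in bonding? At the acyl carbon the calculation places O2-C4 with a bond order of 0.31 at the saddle point beside C4-N9 with a bond order of 0.83. At the proton it places O2-H2 with a bond order of 0.22 beside H2-O8 with a bond order of 0.61.

What does this arrangement cost in energy?

OrbMol v2 (a neural network potential) gave both energies and geometries. The potential was fitted to ωB97M-V/def2-TZVPD. Every electronic energy carries a correction from a small network taught on similar steps at the potential's target DFT level.

Barriers count from the path's first minimum, as gas-phase electronic energy; at the reactant end the molecules lie together as a single complex.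

The computed step has a barrier of 19.3 kcal/mol. The barrier is counted from one conformer and arrangement of the partners, and a lower one may exist.

Where does the step finish, then? On the product side stands a reaction energy of -11.7 kcal/mol from start to end of the path, with the products still together as one complex. Electronic energies contain no zero-point energy, and a hydrogen moves in this step. The path ends with the pyridine off the carbon, and a shallow adduct in between cannot be ruled out at the reference level.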